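A: Start with the drawing: `N(c1c(C(=O)Nc2ccccc2)cnc([c:7]1)N(C[CH:5]=[CH2:6])C(=O)NCC)Cc1cnccc1>>C(=O)(NCC)N1C[CH:5][CH2:6][c:7]2c1ncc(C(=O)Nc1ccccc1)c2NCc1cccnc1`. C7 is a pyridine ring carbon drawn as a radical, with no hydrogen on it. One ring neighbour of C7 carries the urea nitrogen, and that nitrogen bears the allyl group with C5 and C6. The other ring neighbour carries the amino group with its pyridylmethyl substituent.

B: Which bonds change?

A: C6-C7 forms, and C6-C5 becomes a single bond.

A: In kind, the step is a closure of a six-membered ring by an aryl radical at an allyl group.

B: What would one expect from the structures alone, for the height and for the forming bond?

A: The forecaster reasoned that an aryl-type radical would be very reactive. It argued that a carbon-carbon sigma bond gained from a pi bond should release much energy, so the intrinsic barrier should be kept down. It thought that the short tether would add a cost for reaching C6. The barrier should then lie above that of intermolecular aryl addition. The forecaster expected an early transition state with a long forming bond. The ring constraint should pull that bond slightly shorter than in an open addition.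

B: How long are the two bonds at the transition state?

A: The computed structure has C6-C7 measuring 2.24 Å in the transition state, beside a C6-C5 distance of 1.35 Å at the saddle point. The guess of 2.31 Å for C6-C7 is 0.07 Å longer than the calculated value.

B: And in the reactant and the product?

A: The reactant has C6-C5 measuring 1.32 Å at the reactant end. The product has C6-C7 at 1.51 Å at the product end of the path, beside a C6-C5 distance of 1.48 Å at the end of the path.

B: How high is the barrier?

A: Both energies and geometries stem from OrbMol v2 (a neural network potential). For the energies, the measure is gas-phase electronic energy, from the reactant-side minimum. The computation finds a barrier of 10.3 kcal/mol. On the height: the blind forecast of 7.5 kcal/mol for the barrier lies 2.8 kcal/mol under the calculated value. The path began from one initial conformer.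

B: And the overall energy of the step?

A: The closure carries a reaction energy that comes to -27.6 kcal/mol between the two end minima. The potential approximates ωB97M-V with def2-TZVPD.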